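Exam question: trace the step `O=[C:3]=[C:1](F)F.COC(=O)[C:9]#[C:4]C>>COC(=O)[C:9]1=[C:4](C)[C:1](F)(F)[C:3]1=O` from the reactant end to the product end, and state where its transition state lies, how high it stands and in what sequence its new bonds change.

Answer: two bonds have to be made, C1-C4 and C3-C9, and no bond has to be broken outright. C1-C3 drops to a single bond. C9-C4, drawn as a triple bond in the alkyne, stands as a double bond in the product. In the ketene `O=[C:3]=[C:1](F)F`, C1 and C3 are the two carbons of the chain, with C3 carrying the oxygen and C1 carrying both fluorines. In the alkyne `C[C:4]#[C:9]C(=O)OC`, C9 carries the ester group and C4 carries the methyl group. The labels pair C1 with C4 and C3 with C9. The product `COC(=O)[C:9]1=[C:4](C)[C:1](F)(F)[C:3]1=O` holds a four-membered ring. Its ring atoms run C1, C3, C9, C4, and C3 keeps its double bond to oxygen. The two fluorines stay on C1, the ester group stays on C9 and the methyl group stays on C4. As drawn, from left to right, this step is a [2+2] cycloaddition of a ketene with an alkyne to a cyclobutenone.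

Three things remain open: the place of the transition state, its height and the sequence of the two new bonds. For the path, here the level is B3LYP-D3(BJ)/def2-SVP in the gas phase, energies are told in electronic energy and a barrier is measured from the complex of the two partners, save where something else is named. For the bonds, the charges are IAO charges and the bond orders are of Wiberg's kind, in the IAO basis.

The two pairs of atoms to watch are C3 with C9 and C1 with C4: 1% of the way along the stretch of the path in which the bonds change, the electronic energy at B3LYP-D3(BJ)/def2-SVP in the gas phase lies 6.4 kcal/mol above the complex of the two partners; C1-C4 measures 2.98 Å (bond order 0.02), C3-C9 measures 2.39 Å (0.10).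

Where does the transition state lie on this path? 14% of the stretch of the path in which the bonds change lies before the transition state. The path runs in two stages through a single transition state, with no minimum between them.

How high does the path stand there? The step has a barrier that comes to 9.5 kcal/mol above the complex of the two partners, in electronic energy at B3LYP-D3(BJ)/def2-SVP in the gas phase. Beside it stands a barrier that comes to 11.9 kcal/mol above the complex of the two partners, in electronic energy at ωB97M-V/def2-TZVP//B3LYP-D3(BJ)/def2-SVP in the gas phase.

How far have the two forming bonds come at that saddle point, in bond order? At the transition state the two forming bonds stand, on average, at 21% of their change in bond order; under 40% counts as early and over 60% as late, so it is early; the per cent of the stretch measures something else, the place on the way.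

Which of C3-C9 and C1-C4 has come further there? C3-C9 is further along than C1-C4 at the transition state.

And do these two bonds change together or one after the other? Along the path C3-C9 changes before C1-C4.

Turn then to C1-C4, read beside C3-C9: 75% of the way along the stretch of the path in which the bonds change, the electronic energy at B3LYP-D3(BJ)/def2-SVP in the gas phase lies 8.2 kcal/mol below the complex of the two partners; C1-C4 measures 2.11 Å (bond order 0.59), C3-C9 measures 1.51 Å (0.91). The point at 75% of that stretch is not the path's end: its energy stands 60.6 kcal/mol above the minimum at the product end of the path. The step has a reaction energy of -68.8 kcal/mol between the minima at the two ends of the path, in electronic energy at B3LYP-D3(BJ)/def2-SVP in the gas phase.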